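Draw the two amine oxides side by side: `C[N+:9](C)([O-:1])[CH2:4][CH2:3]CCl` for the 3-chloropropyl member and `C[N+:9](C)([O-:1])[CH2:4][CH2:3]C(F)(F)F` for the 3,3,3-trifluoropropyl member. In both, N9 carries two methyl groups, the oxygen O1 and a chain that starts at the methylene C4. Next along the chain is C3, which holds the hydrogen H3. The one change sits on C3: a chloromethyl group in the 3-chloropropyl member, a trifluoromethyl group in the 3,3,3-trifluoropropyl member. C3 is itself a reacting atom. H3-O1 forms, H3-C3 and C4-N9 break, and C3-C4 rises to a double bond.

The forecaster reasoned that C3 would carry a share of negative charge during the transfer of H3. It reasoned that anything acidifying H3 would lower the barrier. It expected the trifluoromethyl group on C3 to stabilize that charge directly. The chlorine would stand one bond further out, and its pull should be weaker. The forecaster expected the 3,3,3-trifluoropropyl member to have the lower barrier, and it guessed the width of the gap as well.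

What follows is electronic energy at ωB97M-V/def2-TZVP on geometries from B3LYP-D3(BJ)/def2-SVP in the gas phase wherever nothing else is named, with each barrier counted from the reactant at its lowest located minimum. The blind forecast that the 3,3,3-trifluoropropyl member would have the lower barrier holds: the barrier in electronic energy above the reactant at its lowest located minimum at ωB97M-V/def2-TZVP//B3LYP-D3(BJ)/def2-SVP in the gas phase for the 3-chloropropyl member, 25.3 kcal/mol, is higher than that for the 3,3,3-trifluoropropyl member, 21.1 kcal/mol. As for the size of the difference, the blind forecast of 2.5 kcal/mol for the gap by which the 3,3,3-trifluoropropyl member would lie below the other, both barriers taken in electronic energy above the reactant at its lowest located minimum at ωB97M-V/def2-TZVP//B3LYP-D3(BJ)/def2-SVP in the gas phase, came out 1.7 kcal/mol too small, which counts as a hit. In the calculation, the barrier in electronic energy above the reactant at its lowest located minimum at ωB97M-V/def2-TZVP//B3LYP-D3(BJ)/def2-SVP in the gas phase of the 3,3,3-trifluoropropyl member lies 4.2 kcal/mol below that of the 3-chloropropyl member.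

Now the transition states, where the bond orders are of Wiberg's kind, in the IAO basis, at B3LYP-D3(BJ)/def2-SVP. The group stands on C3, and the hydrogen on that carbon comes next. The two members are about the same in the mean share of their change in bond order that the three forming and breaking bonds have made, the share of its change in bond order that H3-O1 has made and the share of its change in bond order that H3-C3 has made, all at the transition state. Within each member, H3-C3 and H3-O1 are about equally far along at the transition state of the 3-chloropropyl member, and at the transition state of the 3,3,3-trifluoropropyl member, H3-C3 and H3-O1 are about equally far along.

Then comes C4-N9, the bond to nitrogen. The share of its change in bond order that C4-N9 has made at the transition state of the 3-chloropropyl member, 47%, is larger than that at the transition state of the 3,3,3-trifluoropropyl member, 40%. At the transition state of the 3,3,3-trifluoropropyl member, H3-O1 is further along than C4-N9, and at the transition state of the 3,3,3-trifluoropropyl member, C4-N9 is less advanced than H3-C3.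

How evenly do the bonds change? The synchronicity at the transition state of the 3,3,3-trifluoropropyl member, 0.89, is smaller than that at the transition state of the 3-chloropropyl member, 0.95. And where on the path do the transition states stand? The transition state is central in both members.

At the end of the step stand the hydroxylamine `CN(C)O` and the alkenes `C=CCCl` and `C=CC(F)(F)F`. The reaction energy in electronic energy between the separate, relaxed molecules of the two sides at ωB97M-V/def2-TZVP//B3LYP-D3(BJ)/def2-SVP in the gas phase for the 3-chloropropyl member, 8.1 kcal/mol, is lower than that for the 3,3,3-trifluoropropyl member, 10.2 kcal/mol.

One more pair of barriers remains, taken with the method that gave the geometries. The barrier in electronic energy above the reactant at its lowest located minimum at B3LYP-D3(BJ)/def2-SVP in the gas phase for the 3,3,3-trifluoropropyl member, 14.6 kcal/mol, is lower than that for the 3-chloropropyl member, 19.0 kcal/mol.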